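Bonds to make and break, named by label, come straight off the drawing: `CO[C:5](=[O:4])[N-:1][N+:2]#[C:8]c1cccnc1>>CO[c:5]1[o:4][c:8](-c2cccnc2)[n:2][n:1]1`. The step drawn here, read from left to right, is a ring closure of an N-acyl nitrile imine to a 1,3,4-oxadiazole. The ring closes through the carbonyl oxygen of the alkoxycarbonyl group on nitrogen, not through that group's alkoxy oxygen.

C8-O4 is the one new bond, and no bond between the labelled atoms is lost outright. C5-O4 drops to a single bond. N1-C5 rises to a double bond. C8-N2 is a triple bond in the reactant and a double bond in the product as drawn. On the left, the reactant carries a formal minus on N1 and a formal plus on N2, with the two nitrogens bonded to each other and a net charge of zero. N1 bears the methoxycarbonyl group, whose C5 holds the carbonyl oxygen O4 and a methoxy group. C8 stands at the far end of the triple bond and bears a pyridine ring, attached through the carbon meta to the ring nitrogen. On the right, the product has no formal charges. Its new ring has five members: one oxygen, two nitrogens and two carbons. In that product, C5 carries the methoxy group and lies between O4 and N1, while C8 carries the pyridine ring and lies between O4 and N2.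

Each reaction energy is taken between the reactant and the product, each at its lowest located minimum; electronic energies in the gas phase are used throughout; both levels are run on one set of geometries, from B3LYP-D3(BJ)/def2-SVP. For this step the calculation gives a reaction energy of -21.5 kcal/mol at B3LYP/def2-SVP and of -22.5 kcal/mol at B3LYP-D3(BJ)/def2-SVP; the shift is -1.0 kcal/mol. Over 134 counted steps of this class, the median shift is -0.9 kcal/mol, with eight of ten between -1.0 kcal/mol and -0.5 kcal/mol; among those counted, this step lies at the lower end of that span. Given a further step of the class, the class's rule gives that step's reaction energy at B3LYP-D3(BJ)/def2-SVP as the one at B3LYP/def2-SVP less 0.9 kcal/mol, allowing 0.4 kcal/mol (how far that span reaches from its median); what the margin covers is the shift's spread among the counted steps, not the error of either level. Worked on this step, -21.5 kcal/mol less 0.9 kcal/mol makes -22.4 kcal/mol; the value computed at B3LYP-D3(BJ)/def2-SVP is -22.5 kcal/mol; the two values lie 0.1 kcal/mol apart, inside the margin. With the geometries unchanged, a better level, ωB97M-V/def2-TZVP, gives this step a reaction energy of -31.5 kcal/mol.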